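`FC(F)(F)[C:3]#[N+:9][S-:6].C[C:2](c1cccnc1)=[CH2:7]>>C[C@:2]1(c2cccnc2)[C:3](C(F)(F)F)=[N:9][S:6][CH2:7]1`

`[CH:3]#[N+:9][S-:6].C[C:2](c1cccnc1)=[CH2:7]>>C[C@:2]1(c2cccnc2)[CH:3]=[N:9][S:6][CH2:7]1`

As drawn, from left to right, either reaction is a 1,3-dipolar cycloaddition of a nitrile sulfide to an alkene.

The single change between the two drawings is the group on C3: the trifluoromethyl member carries a trifluoromethyl group there, the hydrogen member a plain hydrogen. C3 is itself a reacting atom, one of the carbons that picks up a new bond, so the group sits directly on the reaction site. The rest of the two drawings is the same.

Each reaction starts from two molecules. One is the nitrile sulfide, a chain of three atoms, C3, N9 and S6, with C3 triple-bonded to N9, a formal plus charge on N9 and a formal minus charge on S6. The other is the same alkene in both members: C2 carries a methyl group and a pyridine ring, and C7 is the methylene end.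

In both members two bonds form, and no bond is drawn as breaking. C3-C2 joins the carbon end of the chain to the substituted alkene carbon, and S6-C7 joins the sulfur end to the methylene carbon. C3-N9 drops from a triple to a double bond, and C2-C7 drops to a single bond.

Each product is a five-membered ring that runs C2, C3, N9, S6, C7 and back to C2. C3 still carries its trifluoromethyl group or its hydrogen. C2 is now a ring carbon with four carbon neighbours: the methyl carbon, a carbon of the pyridine ring, C3 and C7.

The barriers are given in electronic energy, in the gas phase; no structure is optimised anew for either level: the geometries are those of B3LYP-D3(BJ)/def2-SVP; for either member a barrier is the height above the separated molecules; two barriers that lie 1.0 kcal/mol or less apart count as too close to call.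

For the trifluoromethyl member the barrier at M06-2X/def2-TZVP is 7.7 kcal/mol, for the hydrogen member it is 10.0 kcal/mol; between the two lies a gap of 2.3 kcal/mol, the trifluoromethyl member being the lower.

The trifluoromethyl member's barrier stands at 5.8 kcal/mol and the hydrogen member's at 8.8 kcal/mol at ωB97M-V/def2-TZVP; between the two lies a gap of 3.0 kcal/mol, the trifluoromethyl member being the lower.

The change from M06-2X/def2-TZVP to ωB97M-V/def2-TZVP moves the trifluoromethyl member's barrier by -1.9 kcal/mol and the hydrogen member's by -1.2 kcal/mol; the gap, the hydrogen member's barrier less the trifluoromethyl member's, goes from +2.3 kcal/mol to +3.0 kcal/mol: a move of 0.7 kcal/mol.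

Among 1,039 counted pairs that 586 reactions of the class form, the same change of level moves a barrier by 1.3 kcal/mol in the median and a pair's gap by 0.3 kcal/mol, sizes without sign; eight of ten gaps move by 0.5 kcal/mol or less; where the gap is called at M06-2X/def2-TZVP, in 696 pairs, the order holds at ωB97M-V/def2-TZVP in 641, turns in none and is too close to call in 55; the count takes in this pair too.

As for a further pair of this class, take the gap at M06-2X/def2-TZVP as the estimate of the gap at ωB97M-V/def2-TZVP, usually to within 0.5 kcal/mol; against a gap's 0.3 kcal/mol, a barrier's own median move is 1.3 kcal/mol: twice as much or more; these numbers are on the change of level alone, not on how true either level is.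

The gap of this pair moves by 0.7 kcal/mol, which lies beyond the 0.5 kcal/mol that covers eight cases of ten; the pair's order holds: the trifluoromethyl member has the lower barrier at M06-2X/def2-TZVP and at ωB97M-V/def2-TZVP.

How often such an estimate holds was counted on some computed cases of the class; for further cases it may hold less often.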